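`COC[N:5]=[N+:1]=[N-:2].N#Cc1cccc([C:8]#[CH:7])c1`

Question: what does the group on N5 do to the barrier of the cycloaddition of an organic azide to the terminal alkyne `[CH:7]#[C:8]c1cccc(C#N)c1`, and which other quantities change from member to member?

Take the structures as drawn. The alkyne carbon C7 bears a hydrogen, and the alkyne carbon C8 bears the aryl ring, whose cyano group stands meta to the alkyne. This partner is the same in all four members. The azide chain runs N5, N1, N2, with N1 as the middle, formally positive nitrogen and N2 as the terminal, formally negative one. The one varied position is the group on N5, and N5 is itself a reacting atom. The four azides are `COC[N:5]=[N+:1]=[N-:2]` with methoxymethyl, `C=CC[N:5]=[N+:1]=[N-:2]` with allyl, `CC[N:5]=[N+:1]=[N-:2]` with ethyl and `C[N:5]=[N+:1]=[N-:2]` with methyl.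

The reaction of the methoxymethyl member is drawn as `COC[N:5]=[N+:1]=[N-:2].N#Cc1cccc([C:8]#[CH:7])c1>>COC[n:5]1[n:1][n:2][c:8](-c2cccc(C#N)c2)[cH:7]1`. Two bonds form, N5-C7 and N2-C8, and the same two form in every member. The reacting atoms N5, N1, N2, C8 and C7 make a ring of five atoms at the transition state. In the product `COC[n:5]1[cH:7][c:8](-c2cccc(C#N)c2)[n:2][n:1]1` the varied group stands on the ring nitrogen N5, beside C7 with its hydrogen, while the aryl ring stands on C8, beside N2.

As drawn, the members fall into two groups. In three of them a methylene carbon is bonded to N5, and the next atom outward differs: an oxygen in methoxymethyl, an alkene carbon in allyl, a saturated methyl carbon in ethyl. Each of those atoms stands two bonds away from N5. In the methyl member the carbon on N5 carries three hydrogens and the group ends there.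

A forecaster working from these drawings alone would rank the four. The forecaster reasoned that a group pulling electron density away from the azide would make it easier to bend. It reasoned that such a group would also bring the empty orbital of the azide down toward the filled orbital of the alkyne. The forecaster judged that this effect would outweigh the help from a better donor. The forecaster expected that methoxymethyl would give the lowest barrier, since its oxygen should withdraw through the short chain. The forecaster expected that allyl would come next, since its trigonal carbon should be mildly withdrawing. The forecaster judged that methyl would be the neutral reference after it. The forecaster expected that ethyl would give the highest barrier, since its second carbon should donate weakly and should add a little size near N5.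

Now the barriers themselves. The setting, unless another is named: electronic energy, ωB97M-V/def2-TZVP//B3LYP-D3(BJ)/def2-SVP, the gas phase, with a barrier measured from the separated molecules. The blind forecast that the barriers would rise in the order the methoxymethyl member, the allyl member, the methyl member and the ethyl member stays open: the calculation does not settle it: in rising order of the barrier in electronic energy above the separated molecules at ωB97M-V/def2-TZVP//B3LYP-D3(BJ)/def2-SVP in the gas phase: the ethyl member, 19.1 kcal/mol, and the allyl member, 19.3 kcal/mol, and the methoxymethyl member, 19.4 kcal/mol, and the methyl member, 19.5 kcal/mol, about the same. Across the four, the calculation arrives at a range of 0.4 kcal/mol between the lowest and the highest value of the barrier in electronic energy above the separated molecules at ωB97M-V/def2-TZVP//B3LYP-D3(BJ)/def2-SVP in the gas phase in the series. A second evaluation of the same barriers gives a range of 0.7 kcal/mol between the lowest and the highest value of the barrier in electronic energy above the separated molecules at B3LYP-D3(BJ)/def2-SVP in the gas phase in the series.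

The next quantity is the reaction energy of the drawn reaction. With oxygen in the group, the methoxymethyl case comes to a reaction energy for the methoxymethyl member of -76.0 kcal/mol in electronic energy between the separate, relaxed molecules of the two sides at ωB97M-V/def2-TZVP//B3LYP-D3(BJ)/def2-SVP in the gas phase. The allyl case stands at a reaction energy for the allyl member of -76.9 kcal/mol in electronic energy between the separate, relaxed molecules of the two sides at ωB97M-V/def2-TZVP//B3LYP-D3(BJ)/def2-SVP in the gas phase. Ethyl shows a reaction energy for the ethyl member of -77.2 kcal/mol in electronic energy between the separate, relaxed molecules of the two sides at ωB97M-V/def2-TZVP//B3LYP-D3(BJ)/def2-SVP in the gas phase. For methyl the figure is a reaction energy for the methyl member of -77.1 kcal/mol in electronic energy between the separate, relaxed molecules of the two sides at ωB97M-V/def2-TZVP//B3LYP-D3(BJ)/def2-SVP in the gas phase.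

Now the saddle points. The bond orders are of Wiberg's kind, in the IAO basis, at B3LYP-D3(BJ)/def2-SVP. Where on the path do they stand? The transition state is early in all four members.

The geometry of the forming ring comes next, member by member. N2-C8 at the transition state of the methoxymethyl member, 2.27 Å, is longer than N5-C7, 2.13 Å, and N2-C8 at the transition state of the allyl member, 2.27 Å, is longer than N5-C7, 2.13 Å. In the optimised structures of the two remaining azides, N5-C7 at the transition state of the ethyl member, 2.13 Å, is shorter than N2-C8, 2.28 Å, and N5-C7 at the transition state of the methyl member, 2.13 Å, is shorter than N2-C8, 2.28 Å.

A further quantity is how evenly the two new bonds change. The computed structures carry a synchronicity of 0.91 at the transition state of the methoxymethyl member and a synchronicity of 0.92 at the transition state of the allyl member. The remaining two carry a synchronicity of 0.91 at the transition state of the ethyl member and a synchronicity of 0.91 at the transition state of the methyl member.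

Bond by bond, the picture is this: N5-C7 and N2-C8 are about equally far along at the transition state of the methoxymethyl member, and at the transition state of the allyl member, N5-C7 and N2-C8 are about equally far along. For ethyl and methyl the same question has this answer: N5-C7 and N2-C8 are about equally far along at the transition state of the ethyl member, and at the transition state of the methyl member, N5-C7 and N2-C8 are about equally far along.

The last quantity is the progress of the two new bonds. On average the two forming bonds stand at 22% of their change in bond order at the transition state of the methoxymethyl member, and on average the two forming bonds stand at 21% of their change in bond order at the transition state of the allyl member. On average the two forming bonds stand at 21% of their change in bond order at the transition state of the ethyl member, and on average the two forming bonds stand at 21% of their change in bond order at the transition state of the methyl member.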